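Which bonds have to be made and broken in `[H]/N=[CH:1]/[C:2](N)(C=O)[C-:3]=[NH2+:4]>>[H]/N=[CH:1]/[C:3]([NH2:4])=[C:2](\N)C=O`, and what stands at the atoms that carry them? The steps classed with this one are steps that start from one molecule, taken from a public data set and computed anew; they share one pattern of bonds with it: a carbon-carbon bond forms, a carbon-carbon bond breaks, a carbon-carbon single bond becomes a double bond and a carbon-nitrogen double bond becomes a single bond. For the class it counts which bonds change and which of them share an atom, nothing else in the molecule; no member has more than 9 non-hydrogen atoms. The bond C3-C1 has to be made and the bond C2-C1 has to be broken. The reactant is one neutral molecule drawn with two formal charges, a minus on C3 and a plus on N4. C2 carries four groups and no hydrogen: the imine carbon C1, an amino group, a formyl group and C3. C1 bears one hydrogen and a double bond to a nitrogen that itself bears a hydrogen. C3 bears no hydrogen; its two neighbours are C2 and N4, and a double bond joins it to N4. N4 bears two hydrogens. At the saddle point three of the four labelled atoms form a three-membered ring, and the fourth lies outside it. C3-N4 drops to a single bond and C3-C2 rises to a double bond. The product carries no formal charges: C3 now bears the imine carbon C1 and the amino group of N4, with the double bond to C2, and C2 now bears an amino group and the formyl group. One level throughout, B3LYP-D3(BJ)/def2-SVP, geometries and harmonic frequencies included; 298.15 K, an ideal gas at 1 atm; in this class one molecule passes through the saddle point; each barrier is taken from the minimum at the reactant end of the path. A free energy of activation holds more than the electronic barrier: the changes in zero-point energy and thermal enthalpy, and the entropy change times minus the temperature. This step's barrier is 17.1 kcal/mol in electronic energy and 16.9 kcal/mol in free energy: a correction of -0.2 kcal/mol. 114 of this class's steps give a median correction of -1.3 kcal/mol; their middle four fifths span -2.2 kcal/mol to -0.5 kcal/mol; the step told here lies over that range. With 1.3 kcal/mol taken off, the electronic barrier met the barrier in free energy within 0.9 kcal/mol in at least four of five counted steps; the same serves for a further step of the class. Applied here the rule yields 15.8 kcal/mol, the calculation 16.9 kcal/mol; that leaves 1.1 kcal/mol, which is outside the margin.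

How often such an estimate holds was counted on some computed cases of the class; for further cases it may hold less often.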